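`C[C:7]([CH3:3])=[C:8](C)[CH-:5][N+:1]#[C:10]c1ccco1>>C[C:7](=[CH2:3])/[C:8](C)=[CH:5]\[N:1]=[CH:10]\c1ccco1`

`C[C:7]([CH3:3])=[C:8](C)[CH-:5][N+:1]#[C:10]C#N>>C[C:7](=[CH2:3])/[C:8](C)=[CH:5]\[N:1]=[CH:10]\C#N`

Taken from left to right as drawn, each of the two reactions is a [1,6] shift of hydrogen from a methyl group, cis to the dipole on the far carbon of the vinyl group, to the nitrile carbon of a C-vinyl nitrile ylide, giving a 2-azatriene.

One group is exchanged between the two reactions: the 2-furyl member carries a 2-furyl group on C10, and the cyano member carries a cyano group there. On the left-hand side of each reaction stands the nitrile ylide, with a formal negative charge on C5, a formal positive charge on N1 and a carbon-nitrogen triple bond; C7 and C8 are joined by a double bond, and C7 bears the methyl group that contains C3 and H3. On the right-hand side stands the neutral product, in which that carbon-nitrogen triple bond has become a double bond. H3-C10 is a new bond on the right-hand side, and H3-C3 is gone, which leaves C3 as a methylene end. C3-C7 rises to a double bond, C8-C5 rises to a double bond, and C7-C8 drops to a single bond. The exchanged group sits directly on C10, an atom whose bonds change. On the left-hand side C10 bears the group and N1 alone; on the right-hand side it bears the group, N1 and H3. Counted from C3, the group stands at the other end of the chain C3, C7, C8, C5, N1, C10.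

Right-hand side less left-hand side, taken between the reactant and the product, each at its lowest located minimum: that is either member's reaction energy; which member has the lower, that is the more negative, reaction energy is said only for differences above 1.0 kcal/mol; the same structures, those optimised at B3LYP-D3(BJ)/def2-SVP, are used at both levels; gas phase and electronic energy are common to the four reaction energies. The 2-furyl member's reaction energy at B3LYP-D3(BJ)/def2-SVP amounts to -23.3 kcal/mol, the cyano member's to -20.3 kcal/mol: a difference of 3.0 kcal/mol, and the 2-furyl member lies lower. For the reaction energy at B3LYP-D3(BJ)/def2-TZVP the calculation returns -23.6 kcal/mol for the 2-furyl member and -21.1 kcal/mol for the cyano member: the 2-furyl member is lower in reaction energy by 2.5 kcal/mol. The cyano member's reaction energy less the 2-furyl member's equals the energy of an exchange on paper, in which the cyano member's reaction runs forwards and the 2-furyl member's backwards. From B3LYP-D3(BJ)/def2-SVP to B3LYP-D3(BJ)/def2-TZVP, -0.3 kcal/mol is the shift of the 2-furyl member's reaction energy and -0.8 kcal/mol that of the cyano member's; the difference reads +3.0 kcal/mol at B3LYP-D3(BJ)/def2-SVP and +2.5 kcal/mol at B3LYP-D3(BJ)/def2-TZVP and so changes by 0.5 kcal/mol. From 113 reactions of this class 123 pairs were formed and counted: one reaction energy shifts by 0.7 kcal/mol and a pair's difference by 0.4 kcal/mol (median sizes); in eight pairs out of ten the difference changes by 0.7 kcal/mol at most; for the 88 pairs that can be ranked at B3LYP-D3(BJ)/def2-SVP, the ranking at B3LYP-D3(BJ)/def2-TZVP is the same in 77, reversed in none and too close to call in 11; this pair was itself counted for the class. Given a further pair from this class, the difference at B3LYP-D3(BJ)/def2-SVP is kept as the estimate at B3LYP-D3(BJ)/def2-TZVP, with 0.7 kcal/mol either way covering eight cases out of ten; the lower member stays the lower in 77 of 88 pairs that can be ranked; a difference changes by 0.4 kcal/mol in the median, a reaction energy on its own shifts by 0.7 kcal/mol: more, though not twice as much; the counts compare one setting with the other and give no verdict on either level. Carried over unchanged, this pair's difference would be off by 0.5 kcal/mol, within the 0.7 kcal/mol allowed; the ranking is the same both times: the 2-furyl member lies lower at B3LYP-D3(BJ)/def2-SVP and at B3LYP-D3(BJ)/def2-TZVP.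

How often such an estimate holds was counted on some computed cases of the class; for further cases it may hold less often.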